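On the imine `[CH:5](=[N:8]\c1ccccc1)/c1cccnc1`, N8 carries a phenyl ring, and C5 carries a hydrogen and a pyridine ring, with a double bond joining C5 to N8. On the alcohol `[CH3:3][OH:1]`, C3 carries H3 and is joined to O1, and O1 carries H1. With labels on the reacting atoms, the step is drawn as `[CH3:3][OH:1].c1ccc(/[N:8]=[CH:5]/c2cccnc2)cc1>>[CH2:3]=[O:1].c1ccc([NH:8][CH2:5]c2cccnc2)cc1`. As drawn, from left to right, this step is an uncatalysed transfer of two hydrogens from an alcohol to an imine. In the drawing, H3-C3 and O1-H1 break, H3-C5 and H1-N8 form, C3-O1 rises to a double bond and C5-N8 drops to a single bond.

The forecaster reasoned that the phenyl ring would lower the basicity of N8 a little, and that the pyridine ring would make C5 a better acceptor of the hydride. It thought the alcohol a poor hydride donor and expected the step to be somewhat uphill. The forecaster reasoned that with neither metal nor acid to polarise the imine the barrier must be high. It expected a height typical of double hydrogen transfers between neutral closed-shell partners. The forecaster assumed that H1 would already be in contact with N8 in the complex, so O1-H1 should change before H1-N8. The forecaster expected a late transition state because it judged the hydride transfer to be the hard part of an uphill step. Both transfers should pass through a single saddle with no intermediate, which would make the path one stage.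

Charges are IAO charges and bond orders are Wiberg bond orders in the IAO basis. In what follows, energies are given in electronic energy at B3LYP-D3(BJ)/def2-SVP in the gas phase, unless something else is named, and a barrier is counted from the complex of the two partners. Looking at O1-H1 and H1-N8 on the climb, 25% into the stretch of the path in which the bonds change, the electronic energy at B3LYP-D3(BJ)/def2-SVP in the gas phase stands at 22.7 kcal/mol above the complex of the two partners; H3-C5 is 1.74 Å long (bond order 0.11), H1-N8 is 1.42 Å long (0.26), H3-C3 is 1.13 Å long (0.84), O1-H1 is 1.06 Å long (0.62).

Where does the transition state lie? The transition state lies at 51% of the stretch of the path in which the bonds change. The blind forecast that the transition state would be late does not hold: judged by how far the bond changes have come, the transition state is central. The saddle point carries a barrier of 34.5 kcal/mol in electronic energy above the complex of the two partners at B3LYP-D3(BJ)/def2-SVP in the gas phase. Beside it stands a barrier of 38.8 kcal/mol in electronic energy above the complex of the two partners at ωB97M-V/def2-TZVP//B3LYP-D3(BJ)/def2-SVP in the gas phase. For the height of the saddle point, the blind forecast of 39.0 kcal/mol for the barrier in electronic energy above the complex of the two partners at B3LYP-D3(BJ)/def2-SVP in the gas phase was 4.5 kcal/mol too high.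

Do the bonds change together or one after the other? Along the path H3-C3 lags behind O1-H1, and along the path H1-N8 changes before H3-C5. As to O1-H1 and H1-N8, the blind forecast that O1-H1 would change before H1-N8 along the path stays open: the calculation does not settle it. The forecast that the path would run in one stage holds: the path runs in one stage.

Attention then turns to H3-C5 and H3-C3: 75% into the stretch of the path in which the bonds change, the electronic energy at B3LYP-D3(BJ)/def2-SVP in the gas phase stands at 25.2 kcal/mol above the complex of the two partners; H3-C5 is 1.17 Å long (bond order 0.74), H1-N8 is 1.03 Å long (0.79), H3-C3 is 1.64 Å long (0.17), O1-H1 is 1.61 Å long (0.10). At 75% of that stretch the path is not yet at its end: the energy there lies 20.1 kcal/mol above the minimum at the product end of the path. The calculation gives a reaction energy in electronic energy between the minima at the two ends of the path at B3LYP-D3(BJ)/def2-SVP in the gas phase that comes to 5.1 kcal/mol.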